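`[H]/N=[C:7](/C)[C:5](=C)[C:6](C)=[O:2]`

The bonds that change in this rearrangement lie in a ring of four atoms, C7, C5, C6 and O2, and the case is worth following along its computed path. The reactant is `[H]/N=[C:7](/C)[C:5](=C)[C:6](C)=[O:2]`. In it C5 carries three things: a terminal methylene group, the imine carbon C7 and the carbonyl carbon C6. C7 bears a methyl group and the imine nitrogen with its hydrogen; C6 bears a methyl group and the oxygen O2. The product is `[H]/N=[C:7](/C)[O:2][C:6](C)=[C:5]=C`. Here C7 is attached to O2, and C5 is the middle carbon of an allene unit.

Reading the two drawings side by side gives the list of changes. C7-O2 forms. C5-C7 breaks. C6-C5 rises to a double bond, and C6-O2 drops to a single bond. The imine group thus moves from carbon to oxygen across the C5, C6, O2 unit, and the rest of the skeleton keeps its connections.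

Three questions are open. Where do the atoms C7, O2 and C5 stand at the points of the path that the calculation sampled? Where along the path does the transition state lie? How high is the barrier?

Two conventions are needed for what comes next. On the electronic descriptors, by bond order is meant the Wiberg bond order in the IAO basis, by charge the IAO charge. On the energies, the level is B3LYP-D3(BJ)/def2-SVP in the gas phase and the energies are given in electronic energy, unless something else is named; a barrier is counted from the minimum at the reactant end of the path.

The place to begin is the start of the stretch, and the thing to look at is the distance from C7 to the carbonyl oxygen set against its distance to C5. In the calculation, at 2% of the stretch of the path in which the bonds change the electronic energy at B3LYP-D3(BJ)/def2-SVP in the gas phase is 22.7 kcal/mol above the minimum at the reactant end of the path, with C7-O2 at 2.20 Å (bond order 0.05), C5-C7 at 1.61 Å (0.92).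

As to the course in general, the path runs in one stage. For the bond being made, C7-O2 is half changed at 53% of the stretch of the path in which the bonds change; for the bond being given up, C5-C7 is half changed at 49% of that stretch.

The position of the saddle point is the next matter. According to the computed path, the transition state lies at 54% of that stretch, and judged by how far the bond changes have come, the transition state is central.

Beyond the saddle point the same two distances are again what to inspect, now with C7 on the oxygen side of the ring. There, at 73% of the stretch of the path in which the bonds change the electronic energy at B3LYP-D3(BJ)/def2-SVP in the gas phase is 57.1 kcal/mol above the minimum at the reactant end of the path, with C7-O2 at 1.57 Å (bond order 0.77), C5-C7 at 2.20 Å (0.14).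

What remains is the height of the barrier itself. The path has a barrier of 68.2 kcal/mol in electronic energy above the minimum at the reactant end of the path at B3LYP-D3(BJ)/def2-SVP in the gas phase. A single-point evaluation on the same geometries yields a barrier of 71.9 kcal/mol in electronic energy above the minimum at the reactant end of the path at ωB97M-V/def2-TZVP//B3LYP-D3(BJ)/def2-SVP in the gas phase.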